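At the transition state of this step, where is the chlorine atom: still on boron, already on carbon, or somewhere between the two? The step is drawn as `CC[C:8]#[CH:6].C[B:5](C)[Cl:9]>>CC/[C:8](=[CH:6]/[B:5](C)C)[Cl:9]`. The step drawn here, read from left to right, is a haloboration of an alkyne, boron and the halogen adding to one side over four centres. Partner A is `[CH:6]#[C:8]CC`, which bears C6 and C8, and partner B is `C[B:5](C)[Cl:9]`, which bears B5 and Cl9.

The drawing settles a good deal. In partner A, C6 is the terminal alkyne carbon and carries a hydrogen, and C8 carries the ethyl group. In partner B, B5 carries two methyl groups and Cl9. Reading across the arrow, C6-B5 forms, C8-Cl9 forms and B5-Cl9 breaks, so chlorine ends on the carbon with the ethyl group and boron on the carbon with the hydrogen. C6 and C8 are joined by a triple bond on the left and a double bond on the right. Both methyl groups remain on boron, and boron has three groups on each side of the arrow. Two questions remain open from the structures. Does boron reach C6 ahead of chlorine reaching C8, or do the two arrive in step? And how much of its bond to boron does Cl9 retain while it moves toward C8?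

Throughout, by bond order is meant the Wiberg bond order in the IAO basis, at B3LYP-D3(BJ)/def2-SVP. The optimised saddle point shows C6-B5 at 1.71 Å and C8-Cl9 at 2.48 Å and B5-Cl9 at 2.02 Å at the transition state. For comparison, the path starts with B5-Cl9 measuring 1.80 Å at the reactant end of the path and ends with C8-Cl9 measuring 1.76 Å at the product end of the path. Around the chlorine, the calculation finds a bond order of 0.72 for B5-Cl9 at the transition state and a bond order of 0.21 for C8-Cl9. At boron, the new link to carbon shows a bond order of 0.66 for C6-B5, and the two alkyne carbons show a bond order of 2.19 for C6-C8. Between the two bonds at chlorine, at the transition state, B5-Cl9 is further along than C8-Cl9. Turning to the second question, C6-B5 has made 62% of its change in bond order at the transition state, B5-Cl9 has made 39% of its change in bond order and C8-Cl9 has made 21% of its change in bond order. Of the two forming bonds, at the transition state, C6-B5 is further along than C8-Cl9. For the path as a whole, the three forming and breaking bonds have made 40% of their change in bond order on average at the transition state; this is a central transition state.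

How high does this saddle point stand? Energies are given in electronic energy at B3LYP-D3(BJ)/def2-TZVP//B3LYP-D3(BJ)/def2-SVP in the gas phase and a barrier is counted from the complex of the two partners, unless something else is named. The step faces an 18.4 kcal/mol barrier at B3LYP-D3(BJ)/def2-TZVP//B3LYP-D3(BJ)/def2-SVP in the gas phase, in electronic energy, above the complex of the two partners.

Bending both partners into the shape of the saddle point has a price. Which of them pays the bill? The electronic distortion energy of partner B at B3LYP-D3(BJ)/def2-SVP in the gas phase, 27.5 kcal/mol, is larger than that of partner A, 15.8 kcal/mol. Against these costs stands the attraction between the bent partners. The 15.8 kcal/mol of electronic energy to distort partner A, the 27.5 kcal/mol of electronic energy to distort partner B and the electronic interaction energy of -31.6 kcal/mol between them add up to the barrier of 11.7 kcal/mol in electronic energy above the separated molecules at B3LYP-D3(BJ)/def2-SVP in the gas phase.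

Which partner's filled orbital lies nearer the other's empty one? Partner A brings the HOMO of partner A at -7.3 eV at B3LYP-D3(BJ)/def2-SVP, and partner B brings the LUMO of partner B at -0.7 eV at B3LYP-D3(BJ)/def2-SVP. The gap from the HOMO of partner A to the LUMO of partner B at B3LYP-D3(BJ)/def2-SVP, 6.6 eV, is smaller than the gap from the HOMO of partner B to the LUMO of partner A at B3LYP-D3(BJ)/def2-SVP, 8.9 eV.

Where, finally, does the step end? The path finishes with a reaction energy of -9.0 kcal/mol at B3LYP-D3(BJ)/def2-TZVP//B3LYP-D3(BJ)/def2-SVP in the gas phase, in electronic energy, between the minima at the two ends of the path.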